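The forecaster saw only the drawn structures, the list of bonds that change, the level and the medium; no energy, length or bond order from the calculation was available to it. The reaction is `[n:7]1[cH:6][n:8][cH:9][cH:2][cH:3]1>>[N:7]1=[CH:3][CH:2]2[CH:6]1[N:8]=[CH:9]2`. The reactant `[cH:2]1[cH:3][n:7][cH:6][n:8][cH:9]1` is a six-membered ring of four carbons and two nitrogens. In the product `[CH:3]1=[N:7][CH:6]2[N:8]=[CH:9][CH:2]12` a new bond, C2-C6, forms across the ring. The result is two fused four-membered rings that share this bond, each holding one carbon-nitrogen double bond. As drawn, nothing breaks.

The forecaster reasoned that the stabilization of the cyclic pi system would be given up entirely in this step. It reasoned further that the bicyclic product would be costly to build, with two small fused rings each carrying an imine double bond. The nitrogens were expected to give no help, since the forecaster held that they lie beside one of the reacting carbons, C6, and would offer no lone-pair push toward either. The forecaster also assumed that the thermal closure would be disfavoured by orbital symmetry. From these points it expected a very costly climb. The forecaster argued that such a costly product should place the saddle point close to the product side. The two carbons were therefore expected to stand near each other at the saddle point, yet still beyond the distance of a finished single bond.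

The geometry comes next. At the saddle point the reacting atoms form a ring of four atoms, and the calculation gives C2-C6 at 1.86 Å at the transition state. The finished bond shows C2-C6 at 1.55 Å at the product end of the path. For what follows, by bond order is meant the Wiberg bond order in the IAO basis, by charge the IAO charge, at B3LYP-D3(BJ)/def2-SVP. The calculation gives a bond order of 0.57 for C2-C6 at the transition state, and C2-C6 stands at 54% of its change in bond order. The two bonds from C2 to its ring neighbours show a bond order of 1.10 for C2-C3 and a bond order of 1.10 for C2-C9. The two bonds from C6 to the nitrogens show a bond order of 1.09 for N7-C6 and a bond order of 1.09 for C6-N8. The remaining carbon-nitrogen pair shows a bond order of 1.73 for C3-N7 and a bond order of 1.73 for N8-C9. The charges on the two joining carbons can be followed as well. The calculation finds a charge of -0.19 e on C2 at the reactant end of the path and a charge of 0.12 e on C6. At the saddle point it finds a charge of -0.32 e on C2 at the transition state and a charge of 0.25 e on C6. As for the course of the path, the path has a single stage.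

Now the energies: energies are given in electronic energy at ωB97M-V/def2-TZVP//B3LYP-D3(BJ)/def2-SVP in the gas phase, unless something else is named, and a barrier is counted from the minimum at the reactant end of the path. The calculation gives an 84.4 kcal/mol barrier in electronic energy above the minimum at the reactant end of the path at ωB97M-V/def2-TZVP//B3LYP-D3(BJ)/def2-SVP in the gas phase. For the step as a whole it gives a reaction energy of 70.2 kcal/mol in electronic energy between the minima at the two ends of the path at ωB97M-V/def2-TZVP//B3LYP-D3(BJ)/def2-SVP in the gas phase.

The guesses can now be taken one by one. On the height of the climb, the blind forecast of 93.0 kcal/mol for the barrier in electronic energy above the minimum at the reactant end of the path at ωB97M-V/def2-TZVP//B3LYP-D3(BJ)/def2-SVP in the gas phase came out 8.6 kcal/mol too high. On the distance between the joining carbons, the blind forecast of 2.05 Å for C2-C6 at the transition state came out 0.19 Å too long. On the place of the saddle point along the path, the blind forecast that the transition state would be late does not hold: the saddle point is central.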